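Which bonds must be made and broken in `[H]/N=C(/C)N(O)[CH2:7][OH:3]>>[H]/N=C(/C)N(O)[CH:7]=[O:3].[H][H]`, and what barrier does this step carry? Sorted by what happens to the bonds, this step stands with steps that start from one molecule, from two public data sets, recomputed alike, in which likewise a hydrogen-hydrogen bond forms, a carbon-hydrogen bond breaks, a hydrogen-oxygen bond breaks and a carbon-oxygen single bond becomes a double bond. Membership goes by the changing bonds and by which of them share an atom, not by what else the molecule bears; the largest member has 9 non-hydrogen atoms.

The bonds to make and break are these: H3-H7 forms, C7-H7 breaks, O3-H3 breaks, and C7-O3 rises to a double bond. The reactant is a single neutral molecule built around one nitrogen atom with three substituents. One is a hydroxyl group. Another is a carbon that bears a methyl group and a doubly bonded nitrogen, which carries a hydrogen of its own. The third is a hydroxymethyl group, and this is where all the reacting atoms lie. C7 is its carbon and bears H7, a second hydrogen, O3 and the central nitrogen. O3 is its oxygen, joined to C7 and to H3. H7 and H3 therefore sit on two directly bonded atoms. At the saddle point the reacting atoms C7, H7, H3 and O3 form a ring of four atoms. The products are dihydrogen, made of H3 and H7, and a formyl group on the central nitrogen, in which C7 bears its one remaining hydrogen and O3 is a carbonyl oxygen.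

Barriers from the minimum at the reactant end of the path, in electronic energy, in the gas phase, on geometries optimised at B3LYP-D3(BJ)/def2-SVP. The barrier of this step: 75.0 kcal/mol at B3LYP-D3(BJ)/def2-SVP; 81.5 kcal/mol at ωB97M-V/def2-TZVP; the move, +6.5 kcal/mol. That move has a median of +2.6 kcal/mol in its class (106 steps computed alike) and runs from +1.9 kcal/mol to +5.4 kcal/mol in eight of ten: this step lies over the upper end of that span. A median move of +2.6 kcal/mol is less than the scatter around it: the allowance counts for more than the median; what carries over to a next step computed alike is the barrier at B3LYP-D3(BJ)/def2-SVP plus the class's median, with an allowance of 2.8 kcal/mol, as an estimate of the barrier at ωB97M-V/def2-TZVP: eight of ten or more of the counted steps lay inside. This step itself: 75.0 kcal/mol at B3LYP-D3(BJ)/def2-SVP against 81.5 kcal/mol at ωB97M-V/def2-TZVP, 6.5 kcal/mol apart; with the median added 77.6 kcal/mol, 3.9 kcal/mol apart: outside the allowance. This step is itself among the 106 steps counted.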